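I begin with what the forecaster had in front of it. It could see the two structures, the bonds that change, the level, the medium and what was asked. It could see no number from the calculation. So I start from the same drawing.

The step is `COC(=O)[N-:7][N+:8](C)=[CH2:2].COC[C:9]#[CH:4]>>COC[C:9]1=[CH:4][N:7](C(=O)OC)[N:8](C)[CH2:2]1`. The step drawn here, read from left to right, is a 1,3-dipolar cycloaddition of an azomethine imine to an alkyne. Partner A is `[CH2:2]=[N+:8](C)[N-:7]C(=O)OC`, which bears C2, N7 and N8, and partner B is `[CH:4]#[C:9]COC`, which bears C4 and C9.

I read the atoms off one by one. N7 carries the ester group and a formal negative charge. N8 carries a formal positive charge, a methyl group and a double bond to the methylene carbon C2. In partner B, C4 is the terminal alkyne carbon, and C9 bears the methoxymethyl group. C2-C9 forms. N7-C4 forms. The product holds a five-membered ring.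

Now I follow the forecaster's reasoning. The forecaster reasoned that the ester group on N7 would spread out the charge on that nitrogen. It reasoned that N7 would then be reluctant to commit its lone pair. The forecaster expected C2-C9 to be the shorter of the two forming distances at the transition state. It expected N7-C4 to stay the longer one. The forecaster reasoned that the stiffness of an alkyne and the stabilised dipole would push the barrier up. The forecaster expected an early transition state, with both forming bonds still long.

That is the whole forecast. I turn to the calculation and take one question at a time.

First, the carbon-carbon distance. The optimised saddle point has C2-C9 at 2.30 Å at the transition state. The forecast of 2.20 Å for C2-C9 was 0.10 Å too short, which counts as a hit.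

I go to the other new bond. The same structure has N7-C4 at 2.23 Å. The forecast of 2.50 Å for N7-C4 was 0.27 Å too long. The forecast that C2-C9 would be the shorter of the two forming distances does not hold: N7-C4 is the shorter.

I need a scale for those distances, so I look at the finished ring. It has C2-C9 at 1.51 Å at the product end of the path and N7-C4 at 1.40 Å.

Distance is one measure of progress, and I want a second one. I fix the terms: by bond order is meant the Wiberg bond order in the IAO basis, by charge the IAO charge, at B3LYP-D3(BJ)/def2-SVP. Back at the transition state, the two new bonds show C2-C9 with a bond order of 0.27 at the transition state and N7-C4 with a bond order of 0.26. The two drawn multiple bonds show C2-N8 with a bond order of 1.45 and C9-C4 with a bond order of 2.54.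

How far has each new bond come? C2-C9 has made 26% of its change in bond order. N7-C4 has made 23% of its change in bond order. At the transition state, C2-C9 and N7-C4 are about equally far along, and the calculation assigns a synchronicity of 0.94 at the transition state. On average the two forming bonds stand at 25% of their change in bond order at the transition state. The blind forecast that the transition state would be early holds: the transition state is early.

Charge comes next. Partner A has given up 0.05 e of charge at the transition state. Partner B has taken up 0.05 e of charge at the transition state.

I check the frontier orbitals for the two possible pairings. Here, the gap from the HOMO of partner A to the LUMO of partner B at B3LYP-D3(BJ)/def2-SVP, 6.6 eV, is larger than the gap from the HOMO of partner B to the LUMO of partner A at B3LYP-D3(BJ)/def2-SVP, 5.8 eV.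

Now I need energies, so I settle their terms: here the level is ωB97M-V/def2-TZVP//B3LYP-D3(BJ)/def2-SVP in the gas phase, energies are told in electronic energy and a barrier is measured from the complex of the two partners, save where something else is named.

What does it cost to bring each partner into its saddle-point shape? The electronic distortion energy of partner A at B3LYP-D3(BJ)/def2-SVP in the gas phase, 8.0 kcal/mol, and that of partner B, 7.4 kcal/mol, are about the same. Against that cost stands an electronic interaction energy of -16.1 kcal/mol between the two distorted partners at the transition state at B3LYP-D3(BJ)/def2-SVP in the gas phase.

I step back to the path as a whole. The path has a single stage. Its two ends are separated by a reaction energy of -61.4 kcal/mol between the minima at the two ends of the path, in electronic energy at ωB97M-V/def2-TZVP//B3LYP-D3(BJ)/def2-SVP in the gas phase.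

One question remains, the climb itself. The calculation gives an 11.9 kcal/mol barrier above the complex of the two partners, in electronic energy at ωB97M-V/def2-TZVP//B3LYP-D3(BJ)/def2-SVP in the gas phase. The blind forecast of 20.0 kcal/mol for the barrier in electronic energy above the complex of the two partners at ωB97M-V/def2-TZVP//B3LYP-D3(BJ)/def2-SVP in the gas phase was 8.1 kcal/mol too high.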